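In `COc1ccc([C@H:5]2[CH2:3][CH:1]=[N:6]2)cc1>>COc1ccc(/[CH:5]=[N:6]/[CH:1]=[CH2:3])cc1`, C3-C5 breaks, C3-C1 rises to a double bond, N6-C5 rises to a double bond, and C1-N6 drops to a single bond. No bond forms between atoms that were unconnected in the reactant.

As drawn, from left to right, this step is a four-electron ring opening of a 1-azetine.

What is the reactant? It holds a four-membered ring of C5, C3, C1 and N6, joined in that order and closed by the bond from N6 back to C5. The ring has one double bond, between C1 and N6.

What sits on each ring atom? C1 bears one hydrogen. C3 is a methylene carbon, bonded to C1 and C5. N6 bears no hydrogen and is bonded to C1 and C5 alone. C5 bears one hydrogen and an aryl group, and it is the one stereocentre of the molecule. The aryl group is a benzene ring with a methoxy group para to the carbon bonded to C5. C1, C3 and N6 carry no group other than the hydrogens named.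

What does each atom bear in the open chain that results? C3 is now a terminal methylene end, and C1 keeps its one hydrogen. C5 keeps its hydrogen and its aryl group and is no longer a stereocentre. The aryl group and C1 are drawn trans across the new double bond N6-C5.

Counted from the reactant at its lowest located minimum; in this class one molecule passes through the saddle point; all at B3LYP-D3(BJ)/def2-SVP in the gas phase, the geometries and harmonic frequencies too. Zero-point energy is what a molecule's vibrations keep at absolute zero; a barrier takes in its change from starting point to saddle point. A correction of -1.5 kcal/mol leads from 24.9 kcal/mol in electronic energy to 23.4 kcal/mol with zero-point energy. Over 329 counted reactions of the class: a median of -1.8 kcal/mol, -2.1 kcal/mol to -1.5 kcal/mol for four in five. For a further reaction of the class: its electronic barrier less 1.8 kcal/mol, margin 0.3 kcal/mol: enough in at least four of five counted reactions. 24.9 kcal/mol less 1.8 kcal/mol leaves 23.1 kcal/mol; computed: 23.4 kcal/mol; the gap, 0.3 kcal/mol, lies inside the margin.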